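`COCC[C@:1]1([Cl:3])[N:2]=[N:7]1`

Which bonds have to be made and broken among C1, N2 and N7? The drawn reaction carries these labels: `COCC[C@:1]1([Cl:3])[N:2]=[N:7]1>>COCC[C:1][Cl:3].[N:2]#[N:7]`.

As drawn, from left to right, this step is a loss of dinitrogen from a diazirine to a carbene.

What is the reactant? `COCC[C:1]1([Cl:3])[N:2]=[N:7]1` is a neutral molecule with a three-membered ring of C1, N2 and N7, and it carries no formal charge on any atom. C1 is the one carbon of that ring. It holds four bonds: to N2, to N7, to the chlorine atom Cl3, and to a methylene carbon of an open chain. N2 and N7 hold no other groups; each is bonded to C1 and to the other nitrogen, and the bond between them is drawn double.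

What sits beyond the reacting atoms? From C1 the chain runs through two methylene groups to an ether oxygen, and that oxygen bears a methyl group. The chain holds no labelled atom, and every bond in it is drawn alike on both sides of the arrow. Cl3 is the sole halogen, and it stands directly on the reacting carbon.

Which bonds change? C1-N2 breaks, and C1-N7 breaks in the same step. No new bond joins two atoms that are apart in the reactant. N2-N7 is the bond that stays, drawn double in the ring and triple on the right of the arrow. C1-Cl3 is drawn single on both sides.

What stands on the right? Two molecules stand there in place of one, and the ring is gone. `[N:2]#[N:7]` is dinitrogen, made of N2 and N7 alone. In `COCC[C:1][Cl:3]` C1 bears two bonds, one to Cl3 and one to the chain, with no formal charge.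

Gas phase, electronic energies, barriers from the reactant at its lowest located minimum; the geometries come from B3LYP-D3(BJ)/def2-SVP.

This step's barrier reads 35.1 kcal/mol at B3LYP/def2-SVP and 34.1 kcal/mol at B3LYP-D3(BJ)/def2-SVP, a move by -1.0 kcal/mol. Of its class 53 steps are computed alike: for them that move has a median of -0.3 kcal/mol, and eight of ten lie between -0.9 kcal/mol and +0.6 kcal/mol: this step lies under the lower end of that span. The class's median move, -0.3 kcal/mol, is small: what counts on a next step of this class computed alike is the allowance: the barrier at B3LYP/def2-SVP with the median added came within 0.9 kcal/mol of the barrier at B3LYP-D3(BJ)/def2-SVP in eight of ten or more of these steps. On this step itself 35.1 kcal/mol with the median added gives 34.8 kcal/mol, 0.7 kcal/mol from the 34.1 kcal/mol at B3LYP-D3(BJ)/def2-SVP: within that allowance; that allowance is the span's longer side: a step can lie beyond the nearer end of the span and within the allowance; with nothing added the two barriers lie 1.0 kcal/mol apart; this step is itself among the 53 steps counted.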